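Which bonds have to be made and broken in this step, and what stands on each side of it?

Take the reaction as drawn, `C[C:10]([CH3:6])=[CH:7][N-:9][N+:4]#[C:3]c1ccc(Cl)cc1>>C[C:10](=[CH2:6])/[CH:7]=[N:9]\[N:4]=[CH:3]\c1ccc(Cl)cc1`: H6-C3 is the bond to make and H6-C6 the bond to break. As drawn, from left to right, this step is a [1,6] shift of hydrogen from a methyl group, cis to the dipole on the far carbon of the vinyl group, to the nitrile carbon of an N-vinyl nitrile imine, giving an azine. This shift is one of two rival steps of this nitrile imine, and this calculation does not show it to beat the other, ring closure to a 4H-pyrazole.

On the left stands the nitrile imine `C[C:10]([CH3:6])=[CH:7][N-:9][N+:4]#[C:3]c1ccc(Cl)cc1`. Its chain is C10, C7, N9, N4, C3. C10 carries two methyl groups, one of them C6 with H6 on it, and is double-bonded to C7, which bears one hydrogen and is bonded to N9. N9 has a formal negative charge, and its neighbour N4 a formal positive charge. N4 is triple-bonded to C3, which carries no hydrogen; its other partner is a benzene ring with chlorine para to C3.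

On the right stands the azine `[CH2:6]=[C:10](C)/[CH:7]=[N:9]\[N:4]=[CH:3]\c1ccc(Cl)cc1`, a neutral molecule with no formal charges. H6 passes from C6 to C3, and the new H6-C3 bond gives C3 the partners H6, N4 and the ring. C6 is left as a methylene end. C6-C10 rises to a double bond. C10-C7 drops to a single bond. C7-N9 rises to a double bond. N4-C3, triple on the left, is double on the right.

One set of geometries, optimised at B3LYP-D3(BJ)/def2-SVP, serves both levels; all energies are electronic energies in the gas phase; by reaction energy is meant the difference between the reactant and the product, each at its lowest located minimum. At B3LYP-D3(BJ)/def2-SVP this step's reaction energy is -24.0 kcal/mol; at ωB97M-V/def2-TZVP it is -30.7 kcal/mol, a shift of -6.7 kcal/mol. For this class (99 counted steps), the shift has a median of -7.2 kcal/mol, eight of ten from -8.6 kcal/mol to -5.9 kcal/mol; this step is among those counted and lies inside that span. As to a further step of the class, its reaction energy at B3LYP-D3(BJ)/def2-SVP less 7.2 kcal/mol stands for the one at ωB97M-V/def2-TZVP, with a margin of 1.4 kcal/mol (how far that span reaches from its median); the margin is on the shift between the two levels alone, not on how accurate either level is. Applied to this step, the rule turns -24.0 kcal/mol into -31.2 kcal/mol (less 7.2 kcal/mol), against -30.7 kcal/mol at ωB97M-V/def2-TZVP, a gap of 0.5 kcal/mol, inside the margin; without the median shift the two values lie 6.7 kcal/mol apart.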